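Note to self, the step as drawn: `Br[C:8]#[N+:3][O-:5].C[C:1](C1CC1)=[S:6]>>C[C@@:1]1(C2CC2)[O:5][N:3]=[C:8](Br)[S:6]1`.

Bonds to make: C8-S6 and O5-C1. The drawing marks no bond as broken outright. C8-N3 is drawn triple on the left and double on the right. S6-C1 drops to a single bond. The step drawn here, read from left to right, is a 1,3-dipolar cycloaddition of a nitrile oxide to a thiocarbonyl group. Partner A is `[O-:5][N+:3]#[C:8]Br`, which bears N3, O5 and C8, and partner B is `C[C:1](=[S:6])C1CC1`, which bears C1 and S6. Neighbours of the reacting atoms: a bromine sits on C8, and C1 carries a methyl group and a cyclopropyl ring. The product is `C[C@@:1]1(C2CC2)[O:5][N:3]=[C:8](Br)[S:6]1`. Going round its ring from C1: O5, N3, C8, S6, and back to C1.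

Open questions. Does anything sit between the partners and the ring, or does the path go straight through? How long are the new bonds at the saddle point, and how far has each come? Which partner hands over electrons? How high is the climb, and where does the step end?

On the shape of the path, the path runs in one stage. The reacting atoms form a ring of five atoms at the saddle point. The optimised geometry there has 2.49 Å for C8-S6 and 2.43 Å for O5-C1 at the transition state. Compare the finished ring, with C8-S6 measuring 1.77 Å at the product end of the path and O5-C1 measuring 1.45 Å.

For how far each bond has come, a definition to keep straight: by bond order is meant the Wiberg bond order in the IAO basis, by charge the IAO charge. The bond order of C8-S6 at the transition state, 0.24, is larger than that of O5-C1, 0.17. Counted as progress, C8-S6 has covered 23% of the way to its product bond order at the transition state, and O5-C1 has covered 18% of the way to its product bond order. The two forming bonds have made 21% of their change in bond order on average, and the transition state is early. Turning to bonds present in the partners, the structure has a C8-N3 bond order of 2.11 at the transition state, an S6-C1 bond order of 1.57 and an O5-N3 bond order of 1.41.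

Now the electrons: partner B has given up 0.03 e of charge at the transition state, and partner A has taken up 0.03 e of charge at the transition state.

Energies next. Here the level is B3LYP-D3(BJ)/def2-SVP in the gas phase, energies are told in free energy (harmonic, 1 atm) and a barrier is measured from the separated molecules, save where something else is named. How high is the climb? The calculation gives a barrier that comes to 11.7 kcal/mol above the separated molecules, in free energy (harmonic, 1 atm) at B3LYP-D3(BJ)/def2-SVP in the gas phase. And the end of the step? The ring closes out at a -26.2 kcal/mol reaction energy between the separate, relaxed molecules of the two sides, in free energy (harmonic, 1 atm) at B3LYP-D3(BJ)/def2-SVP in the gas phase. For steps of this kind the more reliable ωB97M-V/def2-TZVP puts the reaction energy about 8 kcal/mol lower than B3LYP-D3(BJ)/def2-SVP does, which would make it about -34 kcal/mol in free energy for this step. On the same geometries ωB97M-V/def2-TZVP puts this step's barrier 4.2 kcal/mol higher than B3LYP-D3(BJ)/def2-SVP does.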